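`C/[C:8](O)=[C:5](\N)[CH:2]=O`

Start with the ring of four atoms in which the bonds change: C8, C5, C2 and H2 at the saddle point of the reaction `C/[C:8](O)=[C:5](\N)[CH:2]=O>>C[C@@H:8](O)[C:5](N)=[C:2]=O`. In this step a carbon-hydrogen bond forms, a carbon-hydrogen bond breaks, a carbon-carbon single bond becomes a double bond and a carbon-carbon double bond becomes a single bond; the steps of its class, steps that start from one molecule, taken from a public data set and computed anew, all share this pattern of bonds between the same elements. In the steps of one class the same bonds change and the same ones share an atom; the members have at most 8 non-hydrogen atoms.

What do you have on the left? You have an aldehyde: its carbon, C2, bears H2 and a double bond to oxygen. C2 is joined to C5, and C5 carries an amino group. C5 is joined by a double bond to C8, and C8 carries a methyl group and a hydroxyl group. As drawn, the methyl group and the amino group stand on the same side of that double bond.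

Which bonds to hydrogen change? The C2-H2 bond breaks and the C8-H2 bond forms, and you can count two bonds between those carbons, with C5 standing between them. And the carbon chain? C8-C5 drops to a single bond, while C5-C2 rises to a double bond.

What is new on the right? You now have a ketene, with C2 bearing double bonds to both oxygen and C5. C8 now bears the former H2 and has four different groups, which makes it a stereocentre, drawn with one definite hand.

The two barriers told here count from the minimum at the reactant end of the path; in this class one molecule passes through the saddle point; all at B3LYP-D3(BJ)/def2-SVP, geometries and harmonic frequencies too, as an ideal gas at 298.15 K and 1 atm. Three terms lead from the electronic barrier to the free energy of activation: zero-point energy, thermal enthalpy, and minus the temperature times the entropy, each as a change. This step has an electronic barrier of 66.1 kcal/mol; in free energy it stands at 62.7 kcal/mol: a correction of -3.4 kcal/mol. Four in five of 194 counted steps of the class show a correction from -4.5 kcal/mol to -2.9 kcal/mol, median -3.8 kcal/mol; this step's correction lies inside that range. The rule to carry over: electronic barrier less 3.8 kcal/mol gives the barrier in free energy, within 0.9 kcal/mol for at least four in five counted steps. The rule's answer for this step is 62.3 kcal/mol, the calculated barrier 62.7 kcal/mol; they part by 0.4 kcal/mol: inside the margin.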